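`c1ccc(/[CH:2]=[CH:8]/[CH2:9][N:6]=[N+:5]=[N-:4])nc1`

N4-C2 has to form and N6-C9 has to break, in `c1ccc(/[CH:2]=[CH:8]/[CH2:9][N:6]=[N+:5]=[N-:4])nc1>>c1ccc([C@@H:2]([N:4]=[N+:5]=[N-:6])[CH:8]=[CH2:9])nc1`. Reading along the left side, the atoms in play run N4, N5, N6, C9, C8, C2 in one row, and the two ends of that row are the atoms that meet. N6-C9 sits in the middle of the row. C2 is the alkene carbon that carries the pyridine ring, bound at the ring carbon next to the ring nitrogen. C9 is the methylene carbon that carries the azide through N6. On the right side the azide hangs on C2 through N4, N6 is now the terminal atom, and C9 is the methylene end of a vinyl group. C8-C2 drops to a single bond and C9-C8 rises to a double bond. C2 ends up with a hydrogen, the azide, the vinyl group and the pyridine ring, four different groups, and the drawing fixes one configuration there. The six-membered ring is drawn alike on both sides.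

The step drawn here, read from left to right, is a [3,3]-sigmatropic shift of an allylic azide (Winstein rearrangement).

The geometries come from B3LYP-D3(BJ)/def2-SVP: the saddle point and the minima on both sides were optimised there, and every other level below is a single point on those geometries. Open questions for later me: how high is the saddle point above the reactant, what energy separates the two sides of the step, and how far do these numbers differ from level to level?

Start with the level of the geometries. What follows is electronic energy at B3LYP-D3(BJ)/def2-SVP in the gas phase wherever nothing else is named, with each barrier counted from the reactant at its lowest located minimum. In the calculation, the reactant has to pass a 25.4 kcal/mol barrier in electronic energy above the reactant at its lowest located minimum at B3LYP-D3(BJ)/def2-SVP in the gas phase. For the two sides of the step, the computed result is a reaction energy in electronic energy between the separate, relaxed molecules of the two sides at B3LYP-D3(BJ)/def2-SVP in the gas phase that comes to 5.5 kcal/mol. Each shift below is counted against this barrier.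

Now M06-2X/6-311+G(d,p), a different functional and a different basis set from the optimisation. The reactant now faces a 28.4 kcal/mol barrier in electronic energy above the reactant at its lowest located minimum at M06-2X/6-311+G(d,p)//B3LYP-D3(BJ)/def2-SVP in the gas phase. The step comes with a reaction energy in electronic energy between the separate, relaxed molecules of the two sides at M06-2X/6-311+G(d,p)//B3LYP-D3(BJ)/def2-SVP in the gas phase that comes to 3.9 kcal/mol. Going from B3LYP-D3(BJ)/def2-SVP to M06-2X/6-311+G(d,p)//B3LYP-D3(BJ)/def2-SVP, in electronic energy in the gas phase, raises the barrier, counted from the reactant at its lowest located minimum, by 3.0 kcal/mol.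

Next is ωB97X-D/6-311+G(d,p), with the same basis set and another functional. The saddle point then presents a 29.1 kcal/mol barrier in electronic energy above the reactant at its lowest located minimum at ωB97X-D/6-311+G(d,p)//B3LYP-D3(BJ)/def2-SVP in the gas phase. The two sides are separated by a reaction energy in electronic energy between the separate, relaxed molecules of the two sides at ωB97X-D/6-311+G(d,p)//B3LYP-D3(BJ)/def2-SVP in the gas phase that comes to 4.0 kcal/mol. Going from B3LYP-D3(BJ)/def2-SVP to ωB97X-D/6-311+G(d,p)//B3LYP-D3(BJ)/def2-SVP, in electronic energy in the gas phase, raises the barrier, counted from the reactant at its lowest located minimum, by 3.7 kcal/mol.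

Last, with that functional kept and the basis set of the optimisation taken up, the calculation gives a 32.3 kcal/mol barrier in electronic energy above the reactant at its lowest located minimum at ωB97X-D/def2-SVP//B3LYP-D3(BJ)/def2-SVP in the gas phase. Between the two sides stands a reaction energy in electronic energy between the separate, relaxed molecules of the two sides at ωB97X-D/def2-SVP//B3LYP-D3(BJ)/def2-SVP in the gas phase that comes to 5.0 kcal/mol. Going from B3LYP-D3(BJ)/def2-SVP to ωB97X-D/def2-SVP//B3LYP-D3(BJ)/def2-SVP, in electronic energy in the gas phase, raises the barrier, counted from the reactant at its lowest located minimum, by 6.9 kcal/mol.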